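The bonds to make are drawn in `C/[N+:3]([O-:4])=[CH:6]/C1CC1.FC(F)[C:7]#[CH:1]>>C[N:3]1[O:4][C:7](C(F)F)=[CH:1][C@H:6]1C1CC1`: C6-C1 forms between the carbon of the nitrone and the hydrogen-bearing end of the alkyne, and O4-C7 forms between the nitrone oxygen and the inner carbon of the alkyne. No bond is drawn as breaking outright; C6-N3 drops to a single bond, and C1-C7 drops from a triple to a double bond. The nitrone carries a positive charge on N3, a negative charge on O4 and a methyl group on N3. Its C6 holds one hydrogen and a cyclopropyl group. The partner is a terminal alkyne with a difluoromethyl group on C7 and a hydrogen on C1. What is new in the product is a ring of five atoms running N3, O4, C7, C1, C6. In that ring N3 and O4 are uncharged, C6 is a saturated carbon with a defined configuration as drawn, and C7 and C1 carry the double bond. The numbers of 55 reactions of our own computing, each, as drawn, a 1,3-dipolar cycloaddition of a nitrone to an alkyne, stand together on a card (a summary in numbers, counted over reactions of one class) of this reaction's class; these reactions all pair a nitrone with a terminal alkyne; where a reaction has more than one path, the card counts the one that bonds the substituted carbon of the alkyne to the oxygen end of the dipole. The level is ωB97M-V/def2-TZVP//B3LYP-D3(BJ)/def2-SVP in the gas phase, the energies are electronic, and a barrier counts from the separated molecules. 10.6 kcal/mol is the card's median barrier, and 8.0 kcal/mol to 12.7 kcal/mol holds eight of ten of its barriers. Estimating each member by the median of all the others gives a mean absolute error of 1.5 kcal/mol, and 67% of the members come out within two kcal/mol. The other members' median gives this reaction 10.6 kcal/mol. Computed, this reaction's barrier comes to 9.0 kcal/mol. Among the card's barriers this one lies inside the span that holds eight of ten. At 1.6 kcal/mol too high, the estimate's miss is about as large as the card's mean error of 1.5 kcal/mol. At the saddle point, C6-C1 spans 2.13 Å to 2.20 Å over the card's middle eight tenths, is estimated at 2.16 Å and calculated at 2.19 Å; O4-C7 spans 2.07 Å to 2.24 Å over the card's middle eight tenths, is estimated at 2.16 Å and calculated at 2.10 Å.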